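How high is the barrier of this step, and which of the several numbers quoted for it do I call the barrier?

Good question. Start with the drawing, `CC(=O)[C:4]#[N+:3][N-:6]C.C[C:8](C1CC1)=[CH2:5]>>CC(=O)[C:4]1=[N:3][N:6](C)[CH2:5][C@:8]1(C)C1CC1`. On the left, C4 carries an acetyl group and is bonded to N3, and N6 carries a methyl group. On the other partner, C8 carries a methyl group and a cyclopropyl group, and C5 is a bare methylene end. Two bonds form, C4-C8 and N6-C5, while C4-N3 drops from a triple to a double bond and C8-C5 drops to a single bond. The product has a ring of five atoms: C4, N3, N6, C5 and C8.

The step drawn here, read from left to right, is a 1,3-dipolar cycloaddition of a nitrile imine to an alkene.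

Before any number, ask what the structures alone would suggest. The forecaster reasoned that the acetyl group made C4 the more electrophilic end of the dipole. It reasoned that C4 would prefer the methylene carbon C5. Bonding C4 to C8 would then run against that preference and would build a quaternary centre. A barrier noticeably above that of the opposite orientation was expected. The forecaster reasoned that a dipole of high energy would lose its dipolar character and gain two sigma bonds, so the reaction should be strongly downhill.

To put a number on this, we need a convention: unless something else is named, barriers are counted from the separated molecules and given in electronic energy, in the gas phase, at ωB97M-V/def2-TZVP//B3LYP-D3(BJ)/def2-SVP. The calculation finds a 9.6 kcal/mol barrier at ωB97M-V/def2-TZVP//B3LYP-D3(BJ)/def2-SVP in the gas phase, in electronic energy, above the separated molecules. As to the height of the climb, the blind forecast of 18.0 kcal/mol for the barrier in electronic energy above the separated molecules at ωB97M-V/def2-TZVP//B3LYP-D3(BJ)/def2-SVP in the gas phase was 8.4 kcal/mol too high.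

Now keep the saddle point and change only the kind of energy. Zero-point energy comes first, and the step shows a 10.6 kcal/mol barrier at ωB97M-V/def2-TZVP//B3LYP-D3(BJ)/def2-SVP in the gas phase, in electronic energy with zero-point energy, above the separated molecules. Enthalpy is next, with a 10.1 kcal/mol barrier at ωB97M-V/def2-TZVP//B3LYP-D3(BJ)/def2-SVP in the gas phase, in enthalpy, above the separated molecules. The free energy of activation is the difference in Gibbs free energy between the saddle point and the separated reactants, at a chosen temperature and standard state. The harmonic treatment gives a 23.9 kcal/mol barrier at ωB97M-V/def2-TZVP//B3LYP-D3(BJ)/def2-SVP in the gas phase, in free energy (harmonic, 1 atm), above the separated molecules. The low modes after Grimme give a 24.3 kcal/mol barrier at ωB97M-V/def2-TZVP//B3LYP-D3(BJ)/def2-SVP in the gas phase, in free energy (low modes after Grimme, 1 atm), above the separated molecules. With the other standard state, the harmonic treatment gives a 22.0 kcal/mol barrier at ωB97M-V/def2-TZVP//B3LYP-D3(BJ)/def2-SVP in the gas phase, in free energy (harmonic, 1 M), above the separated molecules. The Grimme treatment, in that same standard state, gives a 22.4 kcal/mol barrier at ωB97M-V/def2-TZVP//B3LYP-D3(BJ)/def2-SVP in the gas phase, in free energy (low modes after Grimme, 1 M), above the separated molecules.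

Now keep the geometries and change the level instead. Side by side, the barrier in electronic energy above the separated molecules in the gas phase, always with the saddle point and the minima on both sides as optimised at B3LYP-D3(BJ)/def2-SVP, comes to 3.7 kcal/mol at B3LYP-D3(BJ)/def2-SVP, 7.7 kcal/mol at B3LYP-D3(BJ)/def2-TZVP, 11.7 kcal/mol at M06-2X/def2-TZVP, 7.5 kcal/mol at PBE0-D3(BJ)/def2-TZVP and 9.6 kcal/mol at ωB97M-V/def2-TZVP. Set against the level of the geometry itself, from B3LYP-D3(BJ)/def2-SVP to B3LYP-D3(BJ)/def2-TZVP//B3LYP-D3(BJ)/def2-SVP the barrier, counted from the separated molecules, rises by 4.0 kcal/mol; both barriers are in electronic energy in the gas phase. The next comparison is this: from B3LYP-D3(BJ)/def2-SVP to PBE0-D3(BJ)/def2-TZVP//B3LYP-D3(BJ)/def2-SVP the barrier, counted from the separated molecules, rises by 3.8 kcal/mol; both barriers are in electronic energy in the gas phase. The third runs the same way: from B3LYP-D3(BJ)/def2-SVP to M06-2X/def2-TZVP//B3LYP-D3(BJ)/def2-SVP the barrier, counted from the separated molecules, rises by 8.0 kcal/mol; both barriers are in electronic energy in the gas phase.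

Where does the step lead? The path ends in a -67.0 kcal/mol reaction energy at ωB97M-V/def2-TZVP//B3LYP-D3(BJ)/def2-SVP in the gas phase, in electronic energy, between the minima at the two ends of the path. The same path shows a -60.3 kcal/mol reaction energy at B3LYP-D3(BJ)/def2-SVP in the gas phase, in electronic energy, between the minima at the two ends of the path. The relaxed molecules give a -71.3 kcal/mol reaction energy at ωB97M-V/def2-TZVP//B3LYP-D3(BJ)/def2-SVP in the gas phase, in electronic energy, between the separate, relaxed molecules of the two sides. The blind forecast of -47.0 kcal/mol for the reaction energy in electronic energy between the separate, relaxed molecules of the two sides at ωB97M-V/def2-TZVP//B3LYP-D3(BJ)/def2-SVP in the gas phase was 24.3 kcal/mol too high.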